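In `COC(=O)[C:7]1=[CH:3][C@H:5]2C[C@@H](C(F)(F)F)[C@@H:1]1[O:4][C:2]2=O>>COC(=O)[C:7]1=[CH:1][C@H](C(F)(F)F)C[CH:5]=[CH:3]1.O=[C:2]=[O:4]`, the bonds that have to break are C5-C2 and C1-O4. As drawn, from left to right, this step is a retro-Diels-Alder loss of carbon dioxide from the bicyclic adduct of a 2-pyrone and an alkene. The reactant holds a carbocycle of six members, and a lactone bridge spans it between C1 and C5: C1 carries the ring oxygen O4, O4 is bonded to the carbonyl carbon C2, and C2 is bonded to C5. C1 and C5 each bear one hydrogen. C1 is also bonded to C7 and to the ring carbon that bears the trifluoromethyl group, and C5 is also bonded to C3 and to the ring methylene. C7 bears the methyl ester group and is joined to C3 by the one carbon-carbon double bond of the reactant. Once C5-C2 and C1-O4 are cut, C2 departs with O4 and its carbonyl oxygen as `O=[C:2]=[O:4]`. O4-C2 rises to a double bond. The carbocycle comes out as the diene `COC(=O)[C:7]1=[CH:1][C@H](C(F)(F)F)C[CH:5]=[CH:3]1`. C5-C3 rises to a double bond and C7-C1 rises to a double bond, while C3-C7 drops to a single bond. C7 and C3 are the inner carbons of this diene, and C1 and C5 are its termini. One level serves throughout, B3LYP-D3(BJ)/def2-SVP, and the energies are electronic; every barrier is taken from the reactant at its lowest located minimum; every structure stays as optimised in the gas phase; a solvent model changes the energy alone. This step's barrier stands at 33.3 kcal/mol in the gas phase and at 33.2 kcal/mol in a conductor-like polarizable continuum model of acetonitrile; that makes a shift of -0.1 kcal/mol. Across the 400 steps counted in this class, the median shift of the barrier is -1.8 kcal/mol; eight of ten lie between -2.4 kcal/mol and -0.8 kcal/mol; this step, itself counted, lies above that span. Where a further step of this class comes in, its barrier in the gas phase less 1.8 kcal/mol stands for the one in the conductor-like model of acetonitrile; the margin that goes with the estimate is 1.0 kcal/mol (so far does the span reach from its median); the margin speaks of the shift alone and leaves open whether the continuum model is right; at 1.0 kcal/mol the margin is over half of the median's 1.8 kcal/mol: the rule says which way the barrier shifts rather than how far. On the present step 33.3 kcal/mol less 1.8 kcal/mol comes out at 31.5 kcal/mol, beside 33.2 kcal/mol computed in the conductor-like model of acetonitrile, a distance of 1.7 kcal/mol, outside the margin; with nothing taken off the gap would be 0.1 kcal/mol: on this step the rule does worse than leaving the barrier as it is.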